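`C[N:3]([C:2]#N)[CH2:1][OH:5]`

Four atoms, one ring: C1, O5, C2 and N3. Every bond change of this step lies on that ring. I write the reaction down and work from it: `C[N:3]([C:2]#N)[CH2:1][OH:5]>>C[N:3]=[CH2:1].N#[C:2][OH:5]`.

Now I read the reactant. N3 carries three groups: a methyl group, the cyano carbon C2 and the methylene carbon C1. C1 carries the hydroxyl oxygen O5. I walk round the ring: C1 to O5, O5 to C2, C2 to N3, N3 to C1. C1-O5 is there in the reactant. N3-C2 is there. C1-N3 is there. O5-C2 is missing, so it must be made. On the product side O5 sits on C2, and C1 and N3 stay joined in the other molecule. C2 keeps its terminal nitrogen on both sides, with a triple bond. The methyl group stays on N3.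

So I commit to the list. O5-C2 forms. N3-C2 breaks. C1-O5 breaks. C1-N3 rises to a double bond. That is two bonds broken and one new bond, and two molecules come out of one.

What do I want to know? Where on the path does the transition state lie? How high is it? Do C1-O5 and N3-C2 change together, or one after the other? I leave those open and walk the path from the reactant end.

I fix the conventions now. Energies are given in electronic energy at B3LYP-D3(BJ)/def2-SVP in the gas phase, unless something else is named, and a barrier is counted from the minimum at the reactant end of the path. Bond orders are Wiberg bond orders in the IAO basis.

Now the ring itself. Three distances tell me its state: O5-C2, N3-C2 and C1-O5. I read them near the start of the stretch. 1% into the stretch of the path in which the bonds change, the electronic energy at B3LYP-D3(BJ)/def2-SVP in the gas phase stands at 23.5 kcal/mol above the minimum at the reactant end of the path; O5-C2 is 2.09 Å long (bond order 0.08), N3-C2 is 1.36 Å long (1.12), C1-O5 is 1.46 Å long (0.96).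

Next I go to the top of the path. Where does it lie? The transition state comes at 35% of the stretch of the path in which the bonds change. I want that position in terms of the bonds as well. Judged by how far the bond changes have come, the transition state is central. How high is it? The calculation gives a barrier of 76.0 kcal/mol in electronic energy above the minimum at the reactant end of the path at B3LYP-D3(BJ)/def2-SVP in the gas phase. Beside it I set a barrier of 78.3 kcal/mol in electronic energy above the minimum at the reactant end of the path at ωB97M-V/def2-TZVP//B3LYP-D3(BJ)/def2-SVP in the gas phase.

Now the two bonds that break. Along the path C1-O5 changes before N3-C2. I pin each one to the path. C1-O5 reaches half of its change at 32% of the stretch of the path in which the bonds change. N3-C2 reaches half of its change at 55% of that stretch. I compare them at the saddle point too. At the transition state, C1-O5 is further along than N3-C2. And the number of stages? Along the path the bonds change in one stage.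

I go on past the top and read the same three bonds once again. The ring is still the thing to watch. 75% into the stretch of the path in which the bonds change, the electronic energy at B3LYP-D3(BJ)/def2-SVP in the gas phase stands at 46.3 kcal/mol above the minimum at the reactant end of the path; O5-C2 is 1.36 Å long (bond order 1.02), N3-C2 is 1.87 Å long (0.35), C1-O5 is 2.51 Å long (0.02). At 75% of that stretch the path is not yet at its end: the energy there lies 20.8 kcal/mol above the minimum at the product end of the path. The calculation finds a 25.5 kcal/mol reaction energy in electronic energy between the minima at the two ends of the path at B3LYP-D3(BJ)/def2-SVP in the gas phase.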